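A: Start with what is drawn, `COc1ccccc1[C:4]1=[C:7](C)[CH2:8][S:3](=O)(=O)[CH2:2]1`. The ring has five atoms: S3, C2, C4, C7 and C8. S3 carries two oxygens and is bonded to the methylene carbons C2 and C8. C4 and C7 share the ring double bond. C4 bears an ortho-methoxyphenyl group, and C7 bears a methyl group.

B: What has to change?

A: C8-S3 and C2-S3 break, and sulfur dioxide leaves. C4-C2 and C8-C7 rise to double bonds, and C7-C4 drops to a single bond. What remains is a diene, `C=C(C)C(=C)c1ccccc1OC`, with both substituents on its inner carbons.

B: What would one foresee from the structures alone?

A: The forecaster reasoned that sulfur dioxide would leave in one concerted fragmentation. It expected the methyl and aryl groups to lower the barrier slightly against the unsubstituted ring. The forecaster expected a barrier typical of a thermal pericyclic fragmentation. The forecaster also expected the products to lie above the reactant in electronic energy, since two carbon-sulfur bonds would be lost. It reasoned that two new carbon-carbon pi bonds and the sulfur dioxide would repay only part of that cost.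

B: Which energy do we quote, and from what zero?

A: For what comes next, the level is ωB97M-V/def2-TZVP//B3LYP-D3(BJ)/def2-SVP in the gas phase and the energies are given in electronic energy, unless something else is named; a barrier is counted from the reactant at its lowest located minimum.

B: How high is the saddle point, then?

A: The calculation arrives at a barrier of 35.9 kcal/mol in electronic energy above the reactant at its lowest located minimum at ωB97M-V/def2-TZVP//B3LYP-D3(BJ)/def2-SVP in the gas phase. The blind forecast of 34.0 kcal/mol for the barrier in electronic energy above the reactant at its lowest located minimum at ωB97M-V/def2-TZVP//B3LYP-D3(BJ)/def2-SVP in the gas phase lies 1.9 kcal/mol under the calculated value and counts as a hit.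

B: And the other side of the reaction, with the two molecules apart?

A: That side comes out at a reaction energy of 21.3 kcal/mol in electronic energy between the separate, relaxed molecules of the two sides at ωB97M-V/def2-TZVP//B3LYP-D3(BJ)/def2-SVP in the gas phase. The blind forecast of 14.0 kcal/mol for the reaction energy in electronic energy between the separate, relaxed molecules of the two sides at ωB97M-V/def2-TZVP//B3LYP-D3(BJ)/def2-SVP in the gas phase lies 7.3 kcal/mol under the calculated value.

B: Keep the geometries. What do other functionals make of that one saddle point?

A: On the geometries optimised at B3LYP-D3(BJ)/def2-SVP, the saddle point's and those of the minima on both sides, the barrier in electronic energy above the reactant at its lowest located minimum in the gas phase comes to 20.8 kcal/mol at B3LYP-D3(BJ)/def2-SVP, 34.0 kcal/mol at M06-2X/def2-TZVP, 28.7 kcal/mol at PBE0-D3(BJ)/def2-SVP, 31.8 kcal/mol at ωB97X-D/6-311+G(d,p) and 35.9 kcal/mol at ωB97M-V/def2-TZVP.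

B: How does each one stand against the level that produced the geometries?

A: Take them in turn: going from B3LYP-D3(BJ)/def2-SVP to PBE0-D3(BJ)/def2-SVP//B3LYP-D3(BJ)/def2-SVP, in electronic energy in the gas phase, raises the barrier, counted from the reactant at its lowest located minimum, by 7.9 kcal/mol. Next, going from B3LYP-D3(BJ)/def2-SVP to ωB97X-D/6-311+G(d,p)//B3LYP-D3(BJ)/def2-SVP, in electronic energy in the gas phase, raises the barrier, counted from the reactant at its lowest located minimum, by 10.9 kcal/mol. Then, going from B3LYP-D3(BJ)/def2-SVP to M06-2X/def2-TZVP//B3LYP-D3(BJ)/def2-SVP, in electronic energy in the gas phase, raises the barrier, counted from the reactant at its lowest located minimum, by 13.1 kcal/mol.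

B: Last, the continuum models?

A: For the first solvent, going from the gas phase to a conductor-like polarizable continuum model of acetonitrile at B3LYP-D3(BJ)/def2-SVP, in electronic energy, raises the barrier, counted from the reactant at its lowest located minimum, by 1.5 kcal/mol. With its second model, going from the gas phase to the SMD (solvation model based on density) continuum model of acetonitrile at B3LYP-D3(BJ)/def2-SVP, in electronic energy, raises the barrier, counted from the reactant at its lowest located minimum, by 1.9 kcal/mol. The other solvent comes in two versions as well: going from the gas phase to a conductor-like polarizable continuum model of toluene at B3LYP-D3(BJ)/def2-SVP, in electronic energy, moves the barrier, counted from the reactant at its lowest located minimum, by 0.9 kcal/mol, which counts as about the same. Finally, going from the gas phase to the SMD (solvation model based on density) continuum model of toluene at B3LYP-D3(BJ)/def2-SVP, in electronic energy, raises the barrier, counted from the reactant at its lowest located minimum, by 1.4 kcal/mol.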